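Begin at the reactant end of the path, with the reaction as drawn: `C[C:1]([CH3:4])=[CH:7][CH-:8][N+:9]#[C:3]c1ccc(Br)cc1>>C[C:1](=[CH2:4])/[CH:7]=[CH:8]\[N:9]=[CH:3]\c1ccc(Br)cc1`. The step drawn here, read from left to right, is a [1,6] shift of hydrogen from a methyl group, cis to the dipole on the far carbon of the vinyl group, to the nitrile carbon of a C-vinyl nitrile ylide, giving a 2-azatriene.

Read the starting material `C[C:1]([CH3:4])=[CH:7][CH-:8][N+:9]#[C:3]c1ccc(Br)cc1` along its chain. C1 carries two methyl groups, and C4 is one of them. C1 is double-bonded to C7, C7 is joined to C8, and C8 bears the formal negative charge. C8 is joined to N9, which bears the formal positive charge and a triple bond to C3. C3 carries the para-bromophenyl ring. Count along the chain from C4, and C3 is the sixth atom.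

Now the other side, `[CH2:4]=[C:1](C)/[CH:7]=[CH:8]\[N:9]=[CH:3]\c1ccc(Br)cc1`. The former H4 sits on C3, C4 is a methylene end on C1, and the drawing has no formal charges left. One hydrogen changes carbons: H4-C4 breaks and H4-C3 forms. The double bonds along the chain move as well: C4-C1 rises to a double bond, C1-C7 drops to a single bond, C7-C8 rises to a double bond, and N9-C3 drops from a triple to a double bond. The second methyl group on C1 is a methyl group on both sides. C7 and C8 each carry one hydrogen on both sides, N9 is bonded to C8 and C3 on both sides, and the ring with its bromine is untouched in the drawing.

What a synthetic chemist wants from the calculation on this step is the height of the pass and its place along the path. For the numbers, energies are given in electronic energy at B3LYP-D3(BJ)/def2-SVP in the gas phase and a barrier is counted from the minimum at the reactant end of the path, unless something else is named. As for the bonds, the charges are IAO charges and the bond orders are of Wiberg's kind, in the IAO basis. The path has a single stage.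

Watch H4, held by C4, and C3, the carbon that has to take it: once 1% of the stretch of the path in which the bonds change lies behind, the electronic energy at B3LYP-D3(BJ)/def2-SVP in the gas phase has come to 4.4 kcal/mol above the minimum at the reactant end of the path; H4-C3 measures 2.11 Å (bond order 0.05), H4-C4 measures 1.11 Å (0.90).

Where does the transition state lie? 62% of the stretch of the path in which the bonds change lies before the transition state.

And where do H4, C4 and C3 stand at that place? Once 62% of the stretch of the path in which the bonds change lies behind, the electronic energy at B3LYP-D3(BJ)/def2-SVP in the gas phase has come to 10.5 kcal/mol above the minimum at the reactant end of the path; H4-C3 measures 1.43 Å (bond order 0.39), H4-C4 measures 1.30 Å (0.54).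

How high is the pass? The climb comes out as a barrier of 10.5 kcal/mol above the minimum at the reactant end of the path, in electronic energy at B3LYP-D3(BJ)/def2-SVP in the gas phase. Alongside it stands a barrier of 13.8 kcal/mol above the minimum at the reactant end of the path, in electronic energy at ωB97M-V/def2-TZVP//B3LYP-D3(BJ)/def2-SVP in the gas phase.

Is the transition state early, central or late? Early or late is judged here by the bond orders: on average the two forming and breaking bonds have come 42% of their way at the transition state (early under 40%, late over 60%), which makes it central; the place on the way, in per cent of the stretch, is a second measure.

Beyond the transition state, look once more at H4 with C3 and C4: once 96% of the stretch of the path in which the bonds change lies behind, the electronic energy at B3LYP-D3(BJ)/def2-SVP in the gas phase has come to 4.7 kcal/mol below the minimum at the reactant end of the path; H4-C3 measures 1.10 Å (bond order 0.86), H4-C4 measures 1.95 Å (0.05).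

The path goes on beyond the point at 96% of that stretch: the energy there is still 13.8 kcal/mol above the minimum at the product end of the path. The step has a -18.5 kcal/mol reaction energy between the minima at the two ends of the path, in electronic energy at B3LYP-D3(BJ)/def2-SVP in the gas phase.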